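`O=C1C[C@@H](S[C@@H]2O[C@H](CO)[C@@H](O)[C@H](O)[C@H]2[OH:2])[C@H]2CO[C@@H]1O2.Cn1cc[n+:6]([C:1](C)=O)c1.CC(=O)[O-:8]`

The forecaster's first thought was that the acetyl carbon C1 should be very electrophilic in this reaction: `O=C1C[C@@H](S[C@@H]2O[C@H](CO)[C@@H](O)[C@H](O)[C@H]2[OH:2])[C@H]2CO[C@@H]1O2.Cn1cc[n+:6]([C:1](C)=O)c1.CC(=O)[O-:8]>>C[C:1](=O)[O:2][C@@H]1[C@@H](O)[C@H](O)[C@@H](CO)O[C@H]1S[C@@H]1CC(=O)[C@@H]2OC[C@H]1O2.CC(=O)[OH:8].Cn1cc[n:6]c1`. The forecaster saw the structures, the changing bonds, the method and what was asked, and no number. In kind, the step is an acyl transfer from an acyl imidazolium ion to an alcohol, with a carboxylate taking the proton.

What has to be known about this step? The height of its barrier comes first. The forecaster reasoned that the leaving group would be excellent and the base would be in position. It reasoned that these features should keep the barrier down. In the gas phase the reactants should lie together as a tightly bound ion pair. The forecaster argued that part of this electrostatic stabilization would be given up as charge became neutralized, and that this should push the barrier up.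

The next thing to know is the length of the breaking bond. The forecaster pictured C1-N6 as long and weak in the acetyl methylimidazolium. It expected clear stretching of that bond at the saddle point, with C1 turning pyramidal under attack.

The proton raises a third question. The forecaster reasoned that an alcohol would be a weaker gas-phase acid than acetic acid. It expected acetate to remove the proton completely only after substantial bonding of O2 to C1. The hydroxyl should then become strongly acidic. The forecaster concluded that H2 would stand toward acetate at the transition state and would remain shared.

The source of both geometries and energies is a neural network potential, OrbMol v2. The potential mimics ωB97M-V/def2-TZVPD. Electronic energies were corrected by a small network trained on related steps at the potential's target DFT level. Barriers count from the minimum at the start of the path, in gas-phase electronic energy; in that minimum the molecules lie together as one complex.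

What is the barrier, then? The climb comes out as a barrier of 9.9 kcal/mol, and the blind guess of 12.0 kcal/mol for the barrier lay 2.1 kcal/mol too high. How much energy does the whole step release? The balance is a -12.7 kcal/mol reaction energy between the two end minima, with the products together as one complex. The barrier is counted from a single conformer and arrangement of the partners, and a lower one may exist.

For the bonds, one definition is needed: Wiberg bond orders were computed with GFN2-xTB. How close does O2 come to C1? Here stand an O2-C1 distance of 2.07 Å in the transition state and a bond order of 0.26 for O2-C1. Set beside them is an O2-C1 distance of 1.37 Å at the end of the path.

How far has C1-N6 stretched? The computation yields a C1-N6 length of 1.45 Å at the reactant end of the path. Next comes a bond order of 0.85 for C1-N6 in the transition state. Beside that stands a C1-N6 distance of 1.50 Å at the saddle, and the forecast of 1.75 Å for C1-N6 lay 0.25 Å too long.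

Where does the proton stand? On the hydroxyl the optimised structure shows O2-H2 at 0.99 Å at the reactant end of the path. Then come an O2-H2 distance of 1.33 Å in the transition state and a bond order of 0.26 for O2-H2. The acetate oxygen O8 carries a bond order of 0.56 for H2-O8. The same picture holds an H2-O8 distance of 1.11 Å in the transition state, and the guess of 1.15 Å for H2-O8 ended up 0.04 Å too long. Zero-point energy is missing from the electronic energies, while a hydrogen moves in this step. The drawing leaves out a hydrogen bond from a hydroxyl hydrogen that stays on its atom to an oxygen (two bonds from O8), present at all three points. The path ends with the imidazole off the carbon, and a shallow adduct in between cannot be ruled out at the reference level.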